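Student: In `O=[C:3]1[C@@H]2[CH2:9][C@@H:5]2[O:4][CH2:7]1>>[O-][C:3]1=[CH:7][O+:4]=[CH:5][C@H]1[CH3:9]`, which bonds change, where along the path do they change, and how high is the climb?

Start with what the drawing of `O=[C:3]1[CH2:7][O:4][C@H:5]2[CH2:9][C@@H]12` tells you. A five-membered ring holds the ether oxygen O4, the methylene carbon C7 and the carbonyl carbon C3. A cyclopropane is fused onto that ring, and C9 is its methylene corner. C5 is a fusion carbon and is bonded to O4. C7 sits between O4 and C3 and carries H7. The other fusion carbon is bonded to C3 and to C9.

Now compare with `[CH3:9][C@@H]1[CH:5]=[O+:4][CH:7]=[C:3]1[O-]`. The bond C5-C9 breaks, which opens the three-membered ring. The bond C7-H7 breaks and the bond C9-H7 forms, so C9 ends as a methyl group. As drawn, O4-C5 rises to a double bond with a positive formal charge on O4. Likewise C3-C7 rises to a double bond, and the former carbonyl oxygen ends singly bonded to C3 and bears the negative formal charge.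

A forecaster who saw only these structures worked as follows. The forecaster reasoned that O4 could support positive charge at C5. It reasoned, mistakenly, that negative charge on the other side of the cyclopropane could spread toward the carbonyl group, though that charge would sit on C9, which a saturated carbon separates from the carbonyl. The ring bond was therefore expected to open ahead of the hydrogen transfer. The forecaster thought that C9 would become basic enough to take H7 only once that bond had opened. The path should then run in two stages through its single transition state, ring opening and then hydrogen migration. The forecaster argued that a charge-separated product with nothing around it would lie high in energy, so the transition state should come late. It reasoned that cleaving a carbon-carbon bond along with a constrained hydrogen shift should be costly, and it guessed a barrier on those grounds.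

Two conventions are needed for the walk along the path. For what follows, energies are given in electronic energy at B3LYP-D3(BJ)/def2-SVP in the gas phase, unless something else is named, and a barrier is counted from the minimum at the reactant end of the path. Also, the bond orders are of Wiberg's kind, in the IAO basis and the charges are IAO charges.

Look at the cyclopropane bond and at the two contacts of H7 on the reactant side: at 21% of the stretch of the path in which the bonds change the electronic energy at B3LYP-D3(BJ)/def2-SVP in the gas phase is 41.2 kcal/mol above the minimum at the reactant end of the path, with C9-H7 at 2.12 Å (bond order 0.04), C5-C9 at 1.89 Å (0.78), C7-H7 at 1.11 Å (0.88).

Where is the top? The transition state lies at 59% of the stretch of the path in which the bonds change. Regarding its position, the blind forecast that the transition state would be late does not hold: judged by how far the bond changes have come, the transition state is central.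

For the height, the path itself has a barrier of 68.8 kcal/mol in electronic energy above the minimum at the reactant end of the path at B3LYP-D3(BJ)/def2-SVP in the gas phase. A single-point energy on the same geometry yields a barrier of 72.7 kcal/mol in electronic energy above the minimum at the reactant end of the path at ωB97M-V/def2-TZVP//B3LYP-D3(BJ)/def2-SVP in the gas phase. The blind forecast of 50.0 kcal/mol for the barrier in electronic energy above the minimum at the reactant end of the path at B3LYP-D3(BJ)/def2-SVP in the gas phase was 18.8 kcal/mol too low.

Do the bonds change one after another? On the ring bond, C5-C9 is half changed at 54% of the stretch of the path in which the bonds change. On the hydrogen's new bond, C9-H7 is half changed at 60% of that stretch. As to the sequence, the blind forecast that C5-C9 would change before C9-H7 along the path has the numbers leaning its way: they put C5-C9 ahead, though not by enough on every measure for a firm call. On the shape of the path, the forecast that the path would run in two stages does not hold: the path has a single stage.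

Finally, turn to the product side and look at where H7 stands and how far apart C5 and C9 are: at 96% of the stretch of the path in which the bonds change the electronic energy at B3LYP-D3(BJ)/def2-SVP in the gas phase is 41.7 kcal/mol above the minimum at the reactant end of the path, with C9-H7 at 1.11 Å (bond order 0.91), C5-C9 at 2.14 Å (0.09), C7-H7 at 2.07 Å (0.04).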